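`F[C@H:2]1[CH2:6][CH:7]=[N:3]1>>F/[CH:2]=[N:3]/[CH:7]=[CH2:6]`

`Fc1ccc([C@@H:2]2[CH2:6][CH:7]=[N:3]2)cc1>>Fc1ccc(/[CH:2]=[N:3]/[CH:7]=[CH2:6])cc1`

The two reactions drawn here belong to one class: read from left to right, each is a four-electron ring opening of a 1-azetine.

The single change between the two structures is the group on C2: the fluoro member has a fluorine atom there, and the 4-fluorophenyl member has a benzene ring joined to C2 through one ring carbon, with fluorine on the ring carbon opposite. Each reactant is a four-membered ring of three carbons and one nitrogen. Going round the ring in either member, C2 is singly bonded to N3, N3 is doubly bonded to C7, C7 is singly bonded to C6, and C6 is singly bonded back to C2. Besides its group, C2 carries one hydrogen; C7 carries one hydrogen and C6 two. The bond changes are the same for both members. C6-C2 breaks, and that opens the ring. N3-C2 rises to a double bond, C7-N3 drops to a single bond, and C6-C7 rises to a double bond. The changed group therefore stands directly on an atom of the bond that breaks. Each product is an open chain running C2, N3, C7, C6, with a methylene end at C6.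

Electronic energy and the level B3LYP-D3(BJ)/def2-SVP apply to every barrier here; the energies in both media rest on the geometries optimised in the gas phase; either member's barrier starts from the reactant at its lowest located minimum; which barrier is the lower is said only for gaps over 1.0 kcal/mol.

In the gas phase, the fluoro member has a barrier of 26.3 kcal/mol and the 4-fluorophenyl member one of 25.5 kcal/mol: the two lie 0.8 kcal/mol apart, too close to call.

The barriers in a conductor-like polarizable continuum model of toluene are 26.9 kcal/mol for the fluoro member and 25.7 kcal/mol for the 4-fluorophenyl member, a gap of 1.2 kcal/mol with the 4-fluorophenyl member as the lower.

The change from the gas phase to the conductor-like model of toluene moves the fluoro member's barrier by +0.6 kcal/mol and the 4-fluorophenyl member's by +0.2 kcal/mol; taken as the 4-fluorophenyl member's barrier less the fluoro member's, the gap is -0.8 kcal/mol in the gas phase and -1.2 kcal/mol in the conductor-like model of toluene, a move of 0.4 kcal/mol.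

Across 399 counted pairs of 336 reactions in this class, by size, the median move is 0.2 kcal/mol for a barrier and 0.2 kcal/mol for a gap, and eight gaps of ten move by 0.5 kcal/mol or less; where the gap is called in the gas phase, in 266 pairs, the order holds in the conductor-like model of toluene in 256, turns in none and is too close to call in 10; the count takes in this pair too.

When a further pair of the class is taken up, the gap in the gas phase stands for the gap in the conductor-like model of toluene, give or take 0.5 kcal/mol in eight cases of ten; a barrier by itself moves by 0.2 kcal/mol in the median, no further than a gap (0.2 kcal/mol); what is counted is what the change of medium does to a pair's gap, not the error of the continuum model.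

With 0.4 kcal/mol, the move of this pair's gap lies within the allowance of 0.5 kcal/mol; the order of the two is too close to call in the gas phase and called in the conductor-like model of toluene, with the 4-fluorophenyl member the lower.

How often such an estimate holds was counted on some computed cases of the class; for further cases it may hold less often.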